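`O=[C:2]=[CH:3]Cl.CC[C:4](C)=[C:6]=O`

Which bonds between C2, C3, C4 and C6 have to be made and which broken in `O=[C:2]=[CH:3]Cl.CC[C:4](C)=[C:6]=O>>CC[C@@:4]1(C)[C:2](=O)[C@H:3](Cl)[C:6]1=O`?

As drawn, from left to right, this step is a [2+2] cycloaddition of two ketenes to a cyclobutane-1,3-dione.

Two bonds form, C3-C6 and C2-C4. Each joins a carbon of one molecule to a carbon of the other. No bond breaks outright: the double bond C2-C3 drops to a single bond, and the double bond C4-C6 drops to a single bond.

What stands on the left? Two separate ketenes. In the first, C2 is the carbonyl carbon, double-bonded to its oxygen and to C3, and C3 bears a chlorine and a hydrogen. In the second, C6 is the carbonyl carbon, double-bonded to its oxygen and to C4, and C4 bears a methyl group and an ethyl group.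

What stands on the right? One molecule, built on a four-membered carbon ring. Its ring atoms run C2, C3, C6, C4 and back to C2, with C2 and C6 as the two carbonyl carbons. C3 and C4 are stereocentres, and the product is drawn with a defined configuration at each.

A reaction energy is the difference between the separate, relaxed molecules of the two sides; the energies are electronic, in the gas phase; both levels are run on one set of geometries, from B3LYP-D3(BJ)/def2-SVP.

This step's reaction energy reads -27.6 kcal/mol at B3LYP/def2-SVP and -34.7 kcal/mol at B3LYP-D3(BJ)/def2-SVP; the shift is -7.1 kcal/mol.

Over 52 counted steps of this class, shifts run from -7.9 kcal/mol to -5.2 kcal/mol in eight cases of ten, with a median of -7.3 kcal/mol; among those counted, this step lies inside that span.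

On a further step of the class, take 7.3 kcal/mol off the value at B3LYP/def2-SVP, and the result estimates its reaction energy at B3LYP-D3(BJ)/def2-SVP, with a margin of 2.1 kcal/mol (how far the span above reaches from its median); it is the shift's spread that the margin measures: how near either level comes to the true value is another matter.

On this step: -27.6 kcal/mol less 7.3 kcal/mol gives -34.9 kcal/mol; the calculation at B3LYP-D3(BJ)/def2-SVP has -34.7 kcal/mol; the difference, 0.2 kcal/mol, is inside the margin.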